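Here is today's reaction: `Cc1ccc([C:8](=[O:4])[CH:7]=[C:6]=[O:10])cc1.FC(F)(F)[CH:1]=[O:3]>>Cc1ccc([C:8]2=[CH:7][C:6](=[O:10])[O:3][C@@H:1](C(F)(F)F)[O:4]2)cc1`. Two bonds have to be made, O4-C1 and C6-O3, and none has to be broken outright. What are the other changes, then? O4-C8 drops to a single bond, C7-C6 drops to a single bond, C1-O3 drops to a single bond, and C8-C7 rises to a double bond. C6-O10 is drawn as a double bond on both sides of the arrow.

Now read the partners. What does the left-hand molecule carry? A benzene ring with a methyl group para to the chain, and that ring is bonded to C8. C8 holds O4 as a ketone oxygen and is joined to C7, which bears one hydrogen. C7 is doubly bonded to C6, and C6 is doubly bonded to O10: a ketene unit, with the ketone group right next to it. Read from O4, that gives a chain of four atoms: O4, C8, C7, C6. And the right-hand molecule? It is trifluoroacetaldehyde: C1 carries one hydrogen and a trifluoromethyl group and is doubly bonded to O3.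

Which oxygen goes where? O4, the ketone oxygen, bonds to C1; O3, the aldehyde oxygen, bonds to C6; O10 stays on C6, outside the ring. The chain supplies four atoms, C1 and O3 supply two, and the product has a six-membered ring. Walk round it: C8, C7, C6, O3, C1, O4, and back to C8. C6 holds O10 as a carbonyl oxygen and is bonded to O3: an ester group in the ring. C1 bears two ring oxygens, O3 and O4, plus its hydrogen and the trifluoromethyl group. C8 keeps the benzene ring and is doubly bonded to C7. The product is drawn with one configuration at C1, its new stereocentre.

No structure was relaxed in a solvent: each number there rests on single points at the gas-phase geometries and is set against the gas phase; energies are electronic, at B3LYP-D3(BJ)/def2-SVP, the barrier counted from the complex of the two partners; 0.5 kcal/mol or less counts as about the same. The calculation gives this step a barrier of 6.2 kcal/mol in the gas phase. For acetonitrile, the conductor-like model raises the barrier by 0.5 kcal/mol; SMD raises it by 0.2 kcal/mol: both count as about the same as in the gas phase. For toluene, the conductor-like model raises the barrier by 0.3 kcal/mol; SMD raises it by 0.1 kcal/mol: both count as about the same as in the gas phase. Acetonitrile and toluene leave the barrier about where the other does, 0.2 kcal/mol apart, both in the conductor-like model. The charges are IAO charges. The labelled atoms are, as drawn, C1 and O3 of the aldehyde group and O4, C8, C7, C6 and O10 of the ketene partner; at them O4-C1 and C6-O3 form, C8-C7 rises to a double bond, and O4-C8, C7-C6 and C1-O3 drop to single bonds. At the transition state the labelled atoms bear about as much charge, signs aside, as at the reactant end of the path. In every 100 steps computed alike whose labelled atoms bear about as much charge, signs aside, at the transition state, acetonitrile in the conductor-like model lowers the barrier in 46, raises it in 18 and leaves it about the same in 36: this step belongs to the 36 with about the same barrier; in SMD acetonitrile leaves this step's barrier about the same.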